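Bonds to make and undo, read straight off the drawing `C=C/[CH:5]=[N+:8](\C)[CH2-:4].C[Se][CH:3]=[CH2:7]>>C=C[C@H:5]1[N:8](C)[CH2:4][C@@H:3]([Se]C)[CH2:7]1`: C5-C7 forms and C4-C3 forms. C5-N8 drops to a single bond, and C7-C3 drops to a single bond. No bond is drawn as breaking. N8-C4 is a single line on both sides of the drawing, so the drawing alone gives it no change.

As drawn, from left to right, this step is a 1,3-dipolar cycloaddition of an azomethine ylide to an alkene.

Left partner, the ylide `C=C/[CH:5]=[N+:8](/[CH2-:4])C`: the reacting stretch runs C5, N8, C4. C5 carries one hydrogen and a vinyl group and is double-bonded to N8. N8 carries the formal plus charge and a methyl group. C4 is a methylene end with the formal minus charge on it.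

Right partner, the alkene `[CH2:7]=[CH:3][Se]C`, methyl vinyl selenide: C3 and C7 are its two double-bonded carbons. C3 carries one hydrogen and the methylseleno group, and C7 is a methylene end.

Pairing as drawn: C5 goes to C7, and C4 goes to C3. So each new bond joins a substituted carbon to a methylene end, the vinyl-bearing C5 to C7 and the selenium-bearing C3 to C4.

Closing both gives the product `C=C[C@@H:5]1[CH2:7][C@H:3]([Se]C)[CH2:4][N:8]1C`, a pyrrolidine, which is a saturated ring of five atoms: C5, N8, C4, C3, C7 in that order round the ring. Both formal charges are gone, and N8 is a neutral ring nitrogen bonded to C5, C4 and its methyl group. In the ring, C7 stands between C5 and C3, and C4 stands between N8 and C3.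

Substituents stay where they were: the vinyl group on C5 with its double bond intact, the methylseleno group on C3, the methyl group on N8. C5 and C3 are the two ring carbons drawn with a defined configuration. All four carbons among the reacting atoms end up with four single bonds.

At the saddle point the reacting atoms form a ring of five atoms, and the shape is endo.

At B3LYP-D3(BJ)/def2-SVP in the gas phase: electronic energies, counted from the complex of the two partners; a bond's progress is the share made of its change in Wiberg bond order between the path's two ends. 1.9 kcal/mol up to the saddle point, -48.6 kcal/mol from end to end of the path. The saddle point has C5-C7 at 2.42 Å (bond order 0.25) and C4-C3 at 2.42 Å (bond order 0.27). The 258 steps of its class, computed alike, have a median of 27% for how far the two forming bonds have come at the saddle point, and eight of ten lie between 20% and 30%; here it is 22% on the mean: this step lies inside that span. Halved at the median of their reaction energies, -43.0 kcal/mol, these steps show a median of 26% at the saddle points of the more downhill half and of 27% in the other half: within a point of each other: in this class the two halves do not part; this step is of the more downhill half. Taken class by class, 87 classes computed alike: the classes' saddle points lie at a median of 27% in the third with the most downhill median reaction energies (-107.9 kcal/mol to -31.5 kcal/mol), 39% in the middle third, 51% in the third at the uphill end (-9.5 kcal/mol to +39.7 kcal/mol); this step's class, at -43.0 kcal/mol, belongs to the first third; for related steps textbooks know this direction, the more downhill the earlier the saddle point, as the Hammond postulate. Within 7 points of the median of this step's class: there lie eight of ten or more of its steps, and so much a next step of the class has to allow for. For steps of this kind the more reliable ωB97M-V/def2-TZVP puts the reaction energy about 9 kcal/mol lower than B3LYP-D3(BJ)/def2-SVP does, which would make it about -58 kcal/mol for this step. At ωB97M-V/def2-TZVP the median reaction energy for this step's class would be about -52 kcal/mol in place of -43.0 kcal/mol.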